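One bond has to be made in `[OH+]=[C:9]([CH:1]=[CH2:6])[C:8](c1ccco1)=[CH2:4]>>O[C:9]1=[C:8](c2ccco2)[CH2:4][CH2:6][CH+:1]1`, C6-C4, and none has to be broken outright. C6-C1 and C8-C4, each drawn double on the left, drop to a single bond on the right.

Read from the left, the structure is a protonated divinyl ketone. C9 is the carbonyl carbon, its oxygen bears one hydrogen and the formal positive charge, and two vinyl arms leave C9. One arm runs through C1, which bears one hydrogen, to the methylene end C6. The other runs through C8 to the methylene end C4, and C8 also carries a furan ring, joined at the ring carbon next to the ring oxygen.

Counted along the chain, C6, C1, C9, C8 and C4 are five carbons, so a bond between the two methylene ends closes a five-membered ring. On the right, that ring carries the hydroxyl group on C9 and the furan ring on C8, has methylene groups at C4 and C6, and bears the formal positive charge on C1. The ring's one double bond joins the two carbons that carry the hydroxyl group and the furan ring.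

Outside the furan ring, the left-hand structure has three double bonds and the right-hand structure has one. The carbon-oxygen bond is drawn double on the left and single on the right. No hydrogen changes its place: the oxygen keeps its own, C1 keeps its own, and C4 and C6 keep two each. The furan ring is drawn the same on both sides.

How high is the barrier to this closure, and how far does that figure differ from one setting of the calculation to another?

Each number in a solvent rests on single points at the gas-phase geometries, in electronic energy at B3LYP-D3(BJ)/def2-SVP, and is set against the gas phase; the barrier is counted from the minimum at the reactant end of the path; up to 0.5 kcal/mol counts as about the same. For joining C6 to C4, the calculation gives a barrier of 7.4 kcal/mol in the gas phase. For acetonitrile, the conductor-like model raises the barrier by 2.3 kcal/mol; SMD raises it by 1.6 kcal/mol. For toluene, the conductor-like model raises the barrier by 1.3 kcal/mol; SMD raises it by 0.5 kcal/mol: the second counts as about the same as in the gas phase. Acetonitrile leaves the barrier 1.0 kcal/mol above where toluene leaves it, both in the conductor-like model. The charges are IAO charges. The labelled atoms are the chain carbons C1, C4, C6, C8 and C9 of the drawn reactant, where C6-C4 forms, C6-C1 and C8-C4 drop to a single bond, and C1-C9, drawn alike on both sides, changes in computed bond order. At the transition state the labelled atoms bear about as much charge, signs aside, as at the reactant end of the path. In every 100 steps computed alike whose labelled atoms bear about as much charge, signs aside, at the transition state, acetonitrile in the conductor-like model lowers the barrier in 48, raises it in 17 and leaves it about the same in 35: this step belongs to the 17 with the higher barrier; in SMD acetonitrile raises this step's barrier.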